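As drawn, `C1CO[B:5]([CH2:6][CH:9]=[CH2:4])O1.C1CC1[CH:7]=[O:8]>>C1CO[B:5]([O:8][C@@H:7](C2CC2)[CH2:4][CH:9]=[CH2:6])O1` pairs an allylic boronate with cyclopropanecarbaldehyde. In the boronate, B5 has two oxygen atoms as ring neighbours and carries the allyl chain through its methylene carbon C6; C9 is the inner alkene carbon and C4 the terminal methylene end. The ring around boron has five atoms: boron, two oxygens and two methylene carbons. In the aldehyde, C7 is the carbonyl carbon, with one hydrogen and a cyclopropane ring on it, and O8 is the carbonyl oxygen. The reacting atoms B5, O8, C7, C4, C9 and C6 form a ring of six atoms at the saddle point. The carbonyl oxygen binds to boron, and B5-O8 forms. The terminal alkene carbon attaches to the carbonyl carbon, and C4-C7 forms. C6-B5 breaks, which detaches the allyl chain from boron. In the same step, C4-C9 drops to a single bond, C9-C6 rises to a double bond, and O8-C7 drops to a single bond. In the product, B5 bears three oxygen atoms, C7 is a new stereocentre carrying O8, C4, the cyclopropane ring and one hydrogen, and C6 is a terminal methylene end. We have computed 37 reactions of this reaction's class ourselves and counted them into a card (a summary in numbers, counted over reactions of one class); as drawn, each of them is an allylboration of an aldehyde; all of them pair 2-allyl-1,3,2-dioxaborolane with an aliphatic aldehyde, or a dimethyl allylic boronate with an aliphatic aldehyde or oxazole-2-carbaldehyde; for each the path counted is the one that passes through a boat-shaped saddle point. At ωB97M-V/def2-TZVP//B3LYP-D3(BJ)/def2-SVP in the gas phase, all energies are electronic; a barrier counts from the separated molecules. On the card the middle eight tenths of the barriers run from 9.1 kcal/mol to 14.3 kcal/mol, around a median of 11.7 kcal/mol. The card's test on itself: each member is left out in turn and given the median of the others; the mean absolute error is 1.8 kcal/mol, and 62% of the estimates lie within two kcal/mol. This reaction's own estimate, made without it, is 11.7 kcal/mol. This reaction's calculated barrier is 15.3 kcal/mol. This reaction's barrier falls over the upper end of the span of eight of ten of the card's barriers. The estimate missed by 3.6 kcal/mol, too low; that is larger than the card's mean error of 1.8 kcal/mol. At the saddle point, in eight of ten of the card's reactions C4-C7 measures between 2.22 Å and 2.38 Å; the card's estimate is 2.28 Å, the calculated length 2.21 Å; in eight of ten of the card's reactions B5-O8 measures between 1.52 Å and 1.62 Å; the card's estimate is 1.57 Å, the calculated length 1.51 Å; in eight of ten of the card's reactions C6-B5 measures between 1.72 Å and 1.81 Å; the card's estimate is 1.77 Å, the calculated length 1.80 Å.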